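In `O=[N+]([O-])c1cccc([N:5]=[N+:7]=[N-:4])c1.FC(F)(F)C[C:6]#[CH:2]>>O=[N+]([O-])c1cccc(-[n:5]2[n:7][n:4][cH:2][c:6]2CC(F)(F)F)c1`, the azide chain runs N5, N7, N4, and N5 stands on a benzene ring that carries a nitro group in the meta position. The alkyne has two different ends: C2 bears a hydrogen, and C6 bears a methylene group with a trifluoromethyl group on it. As drawn, from left to right, this step is a 1,3-dipolar cycloaddition of an azide to an alkyne. In the drawn product, N5-C6 forms and N4-C2 forms. That product has a five-membered ring of three nitrogen atoms and two carbon atoms. The saddle point and the minima on both sides were optimised at B3LYP-D3(BJ)/def2-SVP in gas phase, and every other level here is a single point on those geometries. How high is the barrier at that level? What do the other levels give for it on the same structures, and what for the reaction energy? How far does each barrier lie from the one at the geometry's own level?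

For the energies of this step, here the level is B3LYP-D3(BJ)/def2-SVP in the gas phase, energies are told in electronic energy and a barrier is measured from the separated molecules, save where something else is named. On the optimised structures the step faces a barrier that comes to 13.1 kcal/mol above the separated molecules, in electronic energy at B3LYP-D3(BJ)/def2-SVP in the gas phase. A single point on the same structures yields a barrier that comes to 18.5 kcal/mol above the separated molecules, in electronic energy at B3LYP/6-31G(d)//B3LYP-D3(BJ)/def2-SVP in the gas phase. The next single point gives a barrier that comes to 17.9 kcal/mol above the separated molecules, in electronic energy at M06-2X/6-31G(d)//B3LYP-D3(BJ)/def2-SVP in the gas phase. A further single point gives a barrier that comes to 19.8 kcal/mol above the separated molecules, in electronic energy at M06-2X/6-311+G(d,p)//B3LYP-D3(BJ)/def2-SVP in the gas phase. The remaining level brings a barrier that comes to 19.6 kcal/mol above the separated molecules, in electronic energy at ωB97M-V/def2-TZVP//B3LYP-D3(BJ)/def2-SVP in the gas phase.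

Now the reaction energies, in the same order of levels. The optimised minima give a reaction energy of -70.6 kcal/mol between the separate, relaxed molecules of the two sides, in electronic energy at B3LYP-D3(BJ)/def2-SVP in the gas phase. The first single point gives a reaction energy of -65.0 kcal/mol between the separate, relaxed molecules of the two sides, in electronic energy at B3LYP/6-31G(d)//B3LYP-D3(BJ)/def2-SVP in the gas phase. The second gives a reaction energy of -75.1 kcal/mol between the separate, relaxed molecules of the two sides, in electronic energy at M06-2X/6-31G(d)//B3LYP-D3(BJ)/def2-SVP in the gas phase. Then come a reaction energy of -69.5 kcal/mol between the separate, relaxed molecules of the two sides, in electronic energy at M06-2X/6-311+G(d,p)//B3LYP-D3(BJ)/def2-SVP in the gas phase and a reaction energy of -70.8 kcal/mol between the separate, relaxed molecules of the two sides, in electronic energy at ωB97M-V/def2-TZVP//B3LYP-D3(BJ)/def2-SVP in the gas phase.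

Each barrier can now be set beside the one at the geometry's own level, again in the same order of levels. From B3LYP-D3(BJ)/def2-SVP to B3LYP/6-31G(d)//B3LYP-D3(BJ)/def2-SVP the barrier, counted from the separated molecules, rises by 5.4 kcal/mol; both barriers are in electronic energy in the gas phase. Next, from B3LYP-D3(BJ)/def2-SVP to M06-2X/6-31G(d)//B3LYP-D3(BJ)/def2-SVP the barrier, counted from the separated molecules, rises by 4.8 kcal/mol; both barriers are in electronic energy in the gas phase. For the third single point, from B3LYP-D3(BJ)/def2-SVP to M06-2X/6-311+G(d,p)//B3LYP-D3(BJ)/def2-SVP the barrier, counted from the separated molecules, rises by 6.7 kcal/mol; both barriers are in electronic energy in the gas phase. Finally, from B3LYP-D3(BJ)/def2-SVP to ωB97M-V/def2-TZVP//B3LYP-D3(BJ)/def2-SVP the barrier, counted from the separated molecules, rises by 6.5 kcal/mol; both barriers are in electronic energy in the gas phase.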